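Which groups sit on the reacting atoms of `CC(=O)[C:7](C)=[N+:2]=[N-:1].c1coc([C:3]#[CH:9])n1>>CC(=O)[C@@:7]1(C)[N:2]=[N:1][CH:9]=[C:3]1c1ncco1`? C7 is the carbon end of the diazo unit, and it bears a methyl group and an acetyl group. N1 is the far end of that unit. C3 is the alkyne carbon that bears the oxazole ring, and C9 is the alkyne carbon that bears a lone hydrogen.

What has to happen to these atoms? The step drawn here, read from left to right, is a 1,3-dipolar cycloaddition of a diazo compound to an alkyne. C7-C3 forms, and N1-C9 forms as well. The product `CC(=O)[C@@:7]1(C)[N:2]=[N:1][CH:9]=[C:3]1c1ncco1` holds a ring of five atoms, and C7 is now a quaternary centre.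

What might one guess from these structures alone? The forecaster reasoned that full substitution at C7 should raise the barrier. It expected a further cost from the acetyl group losing its conjugation with the diazo unit. The forecaster argued that trading pi bonds for two sigma bonds and a ring should release much energy. It expected the quaternary C7 and the lost acetyl conjugation to temper that release.

What does the climb to the saddle point cost? Here the level is ωB97M-V/def2-TZVP//B3LYP-D3(BJ)/def2-SVP in the gas phase, energies are told in electronic energy and a barrier is measured from the separated molecules, save where something else is named. The calculation finds a barrier of 14.4 kcal/mol in electronic energy above the separated molecules at ωB97M-V/def2-TZVP//B3LYP-D3(BJ)/def2-SVP in the gas phase. The blind forecast of 18.0 kcal/mol for the barrier in electronic energy above the separated molecules at ωB97M-V/def2-TZVP//B3LYP-D3(BJ)/def2-SVP in the gas phase proved 3.6 kcal/mol too high.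

Does the count have to start from the separate molecules? The two partners also form a complex, and that complex offers a second zero. The climb now comes out as a barrier of 21.6 kcal/mol in electronic energy above the complex of the two partners at ωB97M-V/def2-TZVP//B3LYP-D3(BJ)/def2-SVP in the gas phase. Counted from the complex of the two partners the barrier in electronic energy at B3LYP-D3(BJ)/def2-SVP in the gas phase is 9.9 kcal/mol higher than counted from the separated molecules. Keep basis-set superposition in mind: with a double-zeta basis, partners that sit close use each other's basis functions, so the complex and the saddle point both come out a few kcal/mol too low relative to the separated molecules.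

What do other levels say about the same structures? Keeping the structures of the saddle point and of the minima on both sides as B3LYP-D3(BJ)/def2-SVP gave them, the barrier in electronic energy above the separated molecules in the gas phase is 10.7 kcal/mol at B3LYP-D3(BJ)/def2-SVP, 14.1 kcal/mol at M06-2X/6-311+G(d,p), 16.8 kcal/mol at M06-2X/def2-TZVP, 15.2 kcal/mol at ωB97X-D/6-311+G(d,p) and 14.4 kcal/mol at ωB97M-V/def2-TZVP. Set against the geometry's own level, going from B3LYP-D3(BJ)/def2-SVP to M06-2X/6-311+G(d,p)//B3LYP-D3(BJ)/def2-SVP, in electronic energy in the gas phase, raises the barrier, counted from the separated molecules, by 3.4 kcal/mol. Next, going from B3LYP-D3(BJ)/def2-SVP to M06-2X/def2-TZVP//B3LYP-D3(BJ)/def2-SVP, in electronic energy in the gas phase, raises the barrier, counted from the separated molecules, by 6.1 kcal/mol. Then, going from B3LYP-D3(BJ)/def2-SVP to ωB97X-D/6-311+G(d,p)//B3LYP-D3(BJ)/def2-SVP, in electronic energy in the gas phase, raises the barrier, counted from the separated molecules, by 4.5 kcal/mol.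

What happens once a continuum surrounds the molecules? Going from the gas phase to a conductor-like polarizable continuum model of toluene at B3LYP-D3(BJ)/def2-SVP, in electronic energy, raises the barrier, counted from the separated molecules, by 1.5 kcal/mol, and going from the gas phase to the SMD (solvation model based on density) continuum model of toluene at B3LYP-D3(BJ)/def2-SVP, in electronic energy, raises the barrier, counted from the separated molecules, by 1.2 kcal/mol. The polar medium comes next: going from the gas phase to a conductor-like polarizable continuum model of acetonitrile at B3LYP-D3(BJ)/def2-SVP, in electronic energy, raises the barrier, counted from the separated molecules, by 2.8 kcal/mol, and going from the gas phase to the SMD (solvation model based on density) continuum model of acetonitrile at B3LYP-D3(BJ)/def2-SVP, in electronic energy, raises the barrier, counted from the separated molecules, by 2.0 kcal/mol.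

Where does the step lead? The step has a -54.3 kcal/mol reaction energy in electronic energy between the separate, relaxed molecules of the two sides at ωB97M-V/def2-TZVP//B3LYP-D3(BJ)/def2-SVP in the gas phase. The path has a -47.1 kcal/mol reaction energy in electronic energy between the minima at the two ends of the path at ωB97M-V/def2-TZVP//B3LYP-D3(BJ)/def2-SVP in the gas phase. The geometry's own level gives a -41.9 kcal/mol reaction energy in electronic energy between the minima at the two ends of the path at B3LYP-D3(BJ)/def2-SVP in the gas phase. The blind forecast of -36.0 kcal/mol for the reaction energy in electronic energy between the separate, relaxed molecules of the two sides at ωB97M-V/def2-TZVP//B3LYP-D3(BJ)/def2-SVP in the gas phase proved 18.3 kcal/mol too high.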